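Question: how far does the barrier for the rearrangement of the allyl ether `[CH2:5]=[CH:6][CH2:11][O:2][c:10]1cc[c:3](-c2c(F)c(F)c(F)c(F)c2F)[cH:9][cH:7]1` to the cyclohexadienone `C=CC[C@H]1C=C(c2c(F)c(F)c(F)c(F)c2F)C=CC1=O` differ from one level of theory to another?

Answer: The allyl group hangs on O2 through its methylene end C11, and O2 sits on the ring carbon C10. Next to C10 stands C7, a ring carbon that carries hydrogen, and C9 links C7 to C3. C3, para to C10, carries the pentafluorophenyl ring. The drawn structures demand one new carbon-carbon bond and the loss of one carbon-oxygen bond: C7-C5 forms and O2-C11 breaks. Around them, C10-O2 rises to a double bond, C11-C6 rises to a double bond, and C6-C5 drops to a single bond. In the ring, C7-C10 and C7-C9 drop to single bonds, and C9-C3 rises to a double bond. The allyl group ends up on C7 through C5, with its double bond between C6 and C11.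

The saddle point and the minima on both sides were optimised at B3LYP-D3(BJ)/def2-SVP in the gas phase, and every other level is a single point on those geometries. At the saddle point, six of the reacting atoms form a boat-shaped ring, and a bond that changes lies outside it.

What does the dispersion term do to this barrier? What does the change to B3LYP-D3(BJ)/def2-TZVP do to it, and what do M06-2X/6-311+G(d,p) and PBE0-D3(BJ)/def2-SVP do? And how high is the barrier at each level?

What follows is electronic energy at B3LYP-D3(BJ)/def2-SVP in the gas phase wherever nothing else is named, with each barrier counted from the reactant at its lowest located minimum. The dispersion term comes first: in the calculation, at B3LYP-D3(BJ)/def2-SVP, in electronic energy, the D3(BJ) dispersion term lowers the barrier, counted from the reactant at its lowest located minimum, by 3.2 kcal/mol. With a change of basis set alone, in electronic energy in the gas phase, the change from B3LYP-D3(BJ)/def2-SVP to B3LYP-D3(BJ)/def2-TZVP//B3LYP-D3(BJ)/def2-SVP lowers the barrier, counted from the reactant at its lowest located minimum, by 2.1 kcal/mol. For a different functional and basis set, in electronic energy in the gas phase, the change from B3LYP-D3(BJ)/def2-SVP to M06-2X/6-311+G(d,p)//B3LYP-D3(BJ)/def2-SVP raises the barrier, counted from the reactant at its lowest located minimum, by 7.3 kcal/mol. For a different functional, in electronic energy in the gas phase, the change from B3LYP-D3(BJ)/def2-SVP to PBE0-D3(BJ)/def2-SVP//B3LYP-D3(BJ)/def2-SVP raises the barrier, counted from the reactant at its lowest located minimum, by 4.0 kcal/mol.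

As for the height of the barrier, keeping the structures of the saddle point and of the minima on both sides as B3LYP-D3(BJ)/def2-SVP gave them, the barrier in electronic energy above the reactant at its lowest located minimum in the gas phase is 37.9 kcal/mol at B3LYP-D3(BJ)/def2-SVP, 41.1 kcal/mol at B3LYP/def2-SVP, 35.8 kcal/mol at B3LYP-D3(BJ)/def2-TZVP, 45.2 kcal/mol at M06-2X/6-311+G(d,p) and 41.9 kcal/mol at PBE0-D3(BJ)/def2-SVP.

Now the reaction energies, level by level in the same order. The computed step carries an 11.7 kcal/mol reaction energy in electronic energy between the separate, relaxed molecules of the two sides at B3LYP-D3(BJ)/def2-SVP in the gas phase and a 13.7 kcal/mol reaction energy in electronic energy between the separate, relaxed molecules of the two sides at B3LYP/def2-SVP//B3LYP-D3(BJ)/def2-SVP in the gas phase. Next come an 11.2 kcal/mol reaction energy in electronic energy between the separate, relaxed molecules of the two sides at B3LYP-D3(BJ)/def2-TZVP//B3LYP-D3(BJ)/def2-SVP in the gas phase and a 12.0 kcal/mol reaction energy in electronic energy between the separate, relaxed molecules of the two sides at M06-2X/6-311+G(d,p)//B3LYP-D3(BJ)/def2-SVP in the gas phase. Last comes an 11.7 kcal/mol reaction energy in electronic energy between the separate, relaxed molecules of the two sides at PBE0-D3(BJ)/def2-SVP//B3LYP-D3(BJ)/def2-SVP in the gas phase.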